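Notes on this one, for later. The forecaster could see the structures, the bonds that change, the level and the medium; it could see no number of the calculation.

Here is the step as drawn: `CC[CH:5]=[N+:4]=[N-:6].CCOC(=O)[C:9]#[CH:8]>>CCOC(=O)[C:9]1=[CH:8][C@@H:5](CC)[N:4]=[N:6]1`. The step drawn here, read from left to right, is a 1,3-dipolar cycloaddition of a diazo compound to an alkyne. Partner A is `CC[CH:5]=[N+:4]=[N-:6]`, which bears N4, C5 and N6, and partner B is `[CH:8]#[C:9]C(=O)OCC`, which bears C8 and C9.

Reading the drawing: two bonds form, C5-C8 and N6-C9. Their closure makes a five-membered ring of C5, N4, N6, C9 and C8. N4 sits between C5 and N6 in partner A, and it stays between them in the ring. C8 and C9 stay bonded to each other and end up adjacent in the ring. C5 bears an ethyl group and a hydrogen, C9 bears the ester group, and C8 bears a hydrogen. Both groups stay in place on the new ring. C5-N4 drops to a single bond, and the triple bond C8-C9 becomes a double bond of the ring.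

Now the reasoning from the structures. The forecaster reasoned that the ester on partner B should lower the empty orbital of the alkyne. It reasoned that the alkyl group on C5 should raise the filled orbital of the dipole a little. The forecaster concluded that both effects should ease the climb from the complex of the two partners. The forecaster argued that C5 should be the electron-rich end of the dipole and that it should attack C8 as the electrophilic terminus. It reasoned that C5-C8 should carry the strongest orbital interaction and that it should be the shorter bond at the transition state. It expected N6-C9 to stay longer because the primary interaction at the carbon bearing the ester should be weaker. The forecaster judged that forming two new bonds should make the reaction strongly exothermic and that the transition state should therefore lie early, with both forming bonds still long against their final values.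

From here on everything comes from the calculation. It locates a saddle point with a single imaginary frequency of 395i cm-1, and the path runs in one stage.

Geometry comes up next. The optimised structure has a C5-C8 distance of 2.16 Å at the transition state; the forecast of 2.22 Å for C5-C8 was 0.06 Å too long, which counts as a hit. The other end of the path has a C5-C8 distance of 1.49 Å at the product end of the path.

On the ester side the saddle point shows an N6-C9 distance of 2.54 Å at the transition state. The forecast of 2.50 Å for N6-C9 was 0.04 Å too short, which counts as a hit. The path ends there with an N6-C9 distance of 1.43 Å at the product end of the path.

Next, bond orders: bond orders are Wiberg bond orders in the IAO basis and charges are IAO charges, at B3LYP-D3(BJ)/def2-SVP. The saddle point carries C5-C8 with a bond order of 0.34 at the transition state and N6-C9 with a bond order of 0.16. The bonds already present in the partners stand at C5-N4 with a bond order of 1.29, C8-C9 with a bond order of 2.53 and N4-N6 with a bond order of 2.34. C5-C8 has covered 32% of the way to its product bond order, and N6-C9 has covered 15% of the way to its product bond order. At the transition state, N6-C9 is less advanced than C5-C8. The imaginary mode has its own split: of the stretching of the two forming bonds in the imaginary mode, C5-C8 makes up 76%. On average the two forming bonds stand at 23% of their change in bond order at the transition state. On where this puts the saddle point along the path, the blind forecast that the transition state would be early holds: this is an early transition state.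

Charge moves between the partners as well. Partner A has given up 0.20 e of charge at the transition state, and partner B has taken up 0.20 e of charge at the transition state. For the isolated partners, the gap from the HOMO of partner A to the LUMO of partner B at B3LYP-D3(BJ)/def2-SVP, 4.3 eV, is smaller than the gap from the HOMO of partner B to the LUMO of partner A at B3LYP-D3(BJ)/def2-SVP, 6.6 eV.

Now the energetics. What follows is electronic energy at ωB97M-V/def2-TZVP on geometries from B3LYP-D3(BJ)/def2-SVP in the gas phase, with each barrier counted from the complex of the two partners, wherever nothing else is named. Each partner pays to reach its saddle-point shape, and the electronic distortion energy of partner B at B3LYP-D3(BJ)/def2-SVP in the gas phase, 6.9 kcal/mol, is smaller than that of partner A, 12.1 kcal/mol. Against that stands an electronic interaction energy of -15.1 kcal/mol between the two distorted partners at the transition state at B3LYP-D3(BJ)/def2-SVP in the gas phase.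

What does a change of medium do? Going from the gas phase to the SMD (solvation model based on density) continuum model of acetonitrile at B3LYP-D3(BJ)/def2-SVP, in electronic energy, lowers the barrier, counted from the separated molecules, by 1.9 kcal/mol. Going from the gas phase to the SMD (solvation model based on density) continuum model of toluene at B3LYP-D3(BJ)/def2-SVP, in electronic energy, moves the barrier, counted from the separated molecules, by 0.9 kcal/mol: the two values count as about the same.

The whole step comes with a reaction energy of -58.4 kcal/mol at ωB97M-V/def2-TZVP//B3LYP-D3(BJ)/def2-SVP in the gas phase, in electronic energy, between the minima at the two ends of the path.

Last comes the climb itself, and the barrier in electronic energy above the complex of the two partners in the gas phase, always with the saddle point and the minima on both sides as optimised at B3LYP-D3(BJ)/def2-SVP, comes to 10.7 kcal/mol at B3LYP-D3(BJ)/def2-SVP, 10.3 kcal/mol at B3LYP-D3(BJ)/def2-TZVP, 12.8 kcal/mol at M06-2X/def2-TZVP, 8.4 kcal/mol at PBE0-D3(BJ)/def2-TZVP and 12.1 kcal/mol at ωB97M-V/def2-TZVP. The blind forecast of 12.0 kcal/mol for the barrier in electronic energy above the complex of the two partners at ωB97M-V/def2-TZVP//B3LYP-D3(BJ)/def2-SVP in the gas phase was 0.1 kcal/mol too low, which counts as a hit.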